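Bonds to make and break in `C/[CH:7]=[N:3]/O.N/[N:9]=[CH:5]\N>>C[CH:7]1[N:9](N)[CH:5](N)[N:3]1O`: C7-N9 and N3-C5 form, while C7-N3 and C5-N9 each drop to a single bond. A class means here the same pattern of bonds that form, break or change their order, between the same elements; its members are steps of two public data sets, computed anew.

The left partner, `C/[CH:7]=[N:3]/O`, is acetaldehyde oxime, with its carbon-nitrogen double bond between C7 and N3. C7 carries a methyl group and one hydrogen, N3 carries a hydroxyl group, and as drawn those two groups stand trans across the double bond. The right partner, `N/[CH:5]=[N:9]\N`, has one carbon-nitrogen double bond as well, here between C5 and N9. C5 carries an amino group and one hydrogen, N9 carries an amino group, and as drawn the two amino groups stand cis across the double bond. Each molecule brings one carbon and one nitrogen to the reaction, and the pairing is crossed: the oxime carbon C7 joins the nitrogen N9 of the partner, and the partner's carbon C5 joins the oxime nitrogen N3. Both new links are carbon-nitrogen bonds. No hydrogen changes its place and no group leaves, so every atom of the two molecules ends up in one product.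

That product, `C[CH:7]1[N:9](N)[CH:5](N)[N:3]1O`, is a saturated four-membered ring in which carbon and nitrogen alternate, running C7, N9, C5, N3. C7 now bears its methyl group and hydrogen between two ring nitrogens, and C5 its amino group and hydrogen. N3 bears the hydroxyl group and N9 the amino group, each nitrogen now bonded to both ring carbons.

On geometries from B3LYP-D3(BJ)/def2-SVP throughout: electronic energies in the gas phase, with barriers from the separated molecules. -1.1 kcal/mol: by so much this step's barrier moves from M06-2X/def2-TZVP, 49.2 kcal/mol, to ωB97M-V/def2-TZVP, 48.1 kcal/mol. Its class, 31 steps computed alike, has a median of -1.2 kcal/mol for that change, with eight of ten from -1.6 kcal/mol to -0.9 kcal/mol: this step lies inside that span. For a next step of this class computed alike: add the class's median to the barrier at M06-2X/def2-TZVP and allow for 0.4 kcal/mol: in eight of ten or more of these steps the sum lay that near the barrier at ωB97M-V/def2-TZVP. This step's own sum, 48.0 kcal/mol, misses its barrier at ωB97M-V/def2-TZVP by 0.1 kcal/mol: within the allowance; without the median added the miss is 1.1 kcal/mol; this step is one of the 31 steps counted.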